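`COC[C@H:4]([CH:6]=[CH2:2])[O:8][C:3]#[N:9]>>COC/[CH:4]=[CH:6]\[CH2:2][N:9]=[C:3]=[O:8]`

`c1ccc([C@H:4]([CH:6]=[CH2:2])[O:8][C:3]#[N:9])cc1>>c1ccc(/[CH:4]=[CH:6]\[CH2:2][N:9]=[C:3]=[O:8])cc1`

One class holds both reactions shown: taken from left to right as drawn, either one is a [3,3]-sigmatropic rearrangement of an allylic cyanate or thiocyanate to an isocyanate or isothiocyanate.

Same in both, the methoxymethyl member and the phenyl member: the labelled chain of C2, C6, C4, O8, C3 and N9, and the bond changes along it. On the left-hand side, C2 is a methylene end, double-bonded to C6. C6 is joined to C4, and C4 carries O8, which bears the cyano group made up of C3 and N9. On the right-hand side stands the isocyanate: N9 is bonded to C2, and C3 sits between N9 and O8 with a double bond to each. N9-C2 is the new bond, and O8-C4 is gone. C6-C2 drops to a single bond, while C4-C6 and C3-O8 each rise to a double bond. N9-C3 is drawn triple on the left and double on the right. The one changed group is the substituent on C4: methoxymethyl in the methoxymethyl member, with its methylene carbon bonded to C4, and phenyl in the phenyl member, with a ring carbon bonded to C4. On both sides the group stands directly on C4, an atom whose bonds change. On the left O8 is its neighbour on C4; on the right C4 is double-bonded to C6.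

The four reaction energies are electronic energies, computed for the gas phase; the same structures, those optimised at B3LYP-D3(BJ)/def2-SVP, are used at both levels; which member has the lower, that is the more negative, reaction energy is said only for differences above 1.0 kcal/mol; one definition serves both members: right-hand side less left-hand side, taken between the reactant and the product, each at its lowest located minimum.

The methoxymethyl member's reaction energy at B3LYP-D3(BJ)/def2-SVP amounts to -30.3 kcal/mol, the phenyl member's to -33.1 kcal/mol; the difference comes to 2.8 kcal/mol, and the lower value belongs to the phenyl member.

At B3LYP-D3(BJ)/def2-TZVP, -27.6 kcal/mol is computed as the reaction energy of the methoxymethyl member, -30.6 kcal/mol as that of the phenyl member; the difference comes to 3.0 kcal/mol, and the lower value belongs to the phenyl member.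

Run the phenyl member's reaction forwards and the methoxymethyl member's backwards, on paper: the energy of that exchange is the phenyl member's reaction energy less the methoxymethyl member's.

The step from B3LYP-D3(BJ)/def2-SVP to B3LYP-D3(BJ)/def2-TZVP changes the reaction energy of the methoxymethyl member by +2.7 kcal/mol and that of the phenyl member by +2.5 kcal/mol; the difference between the two changes by 0.2 kcal/mol, from -2.8 kcal/mol to -3.0 kcal/mol.

For this class the count runs over 206 pairs, which draw on 148 reactions: 0.4 kcal/mol is the median size of a difference's change, 2.3 kcal/mol that of a reaction energy's shift; in eight pairs out of ten the change is 0.8 kcal/mol or less; for the 152 pairs that can be ranked at B3LYP-D3(BJ)/def2-SVP, the ranking at B3LYP-D3(BJ)/def2-TZVP is the same in 145, reversed in none and too close to call in 7; that count includes this pair.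

Looking ahead to the next pair of this class, take the difference at B3LYP-D3(BJ)/def2-TZVP to be its value at B3LYP-D3(BJ)/def2-SVP: within 0.8 kcal/mol of that value eight times out of ten; the ranking is kept in 145 of 152 ranked pairs; single reaction energies are shifted at least twice as much, 2.3 kcal/mol against 0.4 kcal/mol in the median; what is measured is the change of level, not the error of either level.

For this pair the rule is off by 0.2 kcal/mol, a miss within the 0.8 kcal/mol that covers eight pairs in ten; the phenyl member stays the lower member, at B3LYP-D3(BJ)/def2-SVP and at B3LYP-D3(BJ)/def2-TZVP.

How often such an estimate holds was counted on some computed cases of the class; for further cases it may hold less often.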